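Put yourself in the seat of somebody who sees only the drawn structures. The forecaster thought at once of a five-membered ring being torn into two fragments. Here is the ring: `O=[c:5]1[nH][nH:6][c:3](O)[cH:7]1`. Here is what it gives: `O[C:3]#[CH:7]` and `O=[C:5]1N[NH:6]1`.

Which bonds have to change? You can read that off the drawing. C5-C7 breaks and N6-C3 breaks, and the two-carbon fragment that carries the hydroxyl group is then free. N6-C5 forms, and that new bond closes a three-membered ring made of C5 and the two nitrogen atoms. The four reacting atoms, C5, N6, C3 and C7, make up a ring of four at the transition state.

Now the reasoning toward the guesses. The forecaster reasoned that the reactant enjoys cyclic delocalization over its five ring atoms, and that the products would both be high in energy. It reasoned that the hydroxyl group on C3 and the carbonyl group on C5 could help somewhat, but that neither could compensate for what is given up. The reaction should therefore run strongly uphill, and the forecaster concluded that the transition state would sit late. Both breaking bonds were expected to be well stretched at that point. Of the two, the forecaster expected C5-C7 to be the more stretched, since the departing fragment would be pulling away there. It reasoned that N6-C3 should be stretched somewhat less, because the nitrogen would have to stay close enough to C5 to close the small ring. The barrier was expected to be very high.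

What does the calculation give? Start with the geometry. In the ring you find a C5-C7 distance of 1.46 Å at the reactant end of the path and an N6-C3 distance of 1.40 Å. The calculated saddle point has 1.53 Å for N6-C5 and 1.70 Å for C5-C7 and 2.28 Å for N6-C3 at the transition state. For reference, the closed small ring shows an N6-C5 distance of 1.41 Å at the product end of the path.

How far has each bond come? A word on terms before you look: by bond order is meant the Wiberg bond order in the IAO basis, by charge the IAO charge, at B3LYP-D3(BJ)/def2-SVP. The calculation finds that N6-C3 has made 85% of its change in bond order at the transition state, and that C5-C7 has made 42% of its change in bond order. For the closing bond, N6-C5 has made 78% of its change in bond order. Set the two breaking bonds side by side and the bond order of C5-C7 at the transition state, 0.63, is larger than that of N6-C3, 0.17. The calculation also gives C3-C7 with a bond order of 2.11 at the transition state. As for the overall position, on average the three forming and breaking bonds stand at 68% of their change in bond order. On the shape of the path, the path runs in one stage.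

Where does the charge go? On the migrating nitrogen the calculation gives a charge of -0.27 e on N6 at the reactant end of the path and a charge of -0.44 e on N6 at the transition state.

Now the energies, and you need the convention for them: the level is ωB97M-V/def2-TZVP//B3LYP-D3(BJ)/def2-SVP in the gas phase and the energies are given in electronic energy, unless something else is named; a barrier is counted from the minimum at the reactant end of the path. The calculation gives a reaction energy of 85.6 kcal/mol in electronic energy between the minima at the two ends of the path at ωB97M-V/def2-TZVP//B3LYP-D3(BJ)/def2-SVP in the gas phase. The climb comes out as a 126.0 kcal/mol barrier in electronic energy above the minimum at the reactant end of the path at ωB97M-V/def2-TZVP//B3LYP-D3(BJ)/def2-SVP in the gas phase.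

That leaves the verdicts, guess by guess. On where the saddle point lies, the blind forecast that the transition state would be late holds: the saddle point is late. On the carbon-carbon distance, the blind forecast of 2.15 Å for C5-C7 at the transition state came out 0.45 Å too long. On the nitrogen-carbon distance, the forecast of 2.05 Å for N6-C3 came out 0.23 Å too short. And on the height of the climb, the blind forecast of 78.0 kcal/mol for the barrier in electronic energy above the minimum at the reactant end of the path at ωB97M-V/def2-TZVP//B3LYP-D3(BJ)/def2-SVP in the gas phase came out 48.0 kcal/mol too low.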